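On both sides of each step below, the bonds are the same, the rings are the same and every substituent sits on the atom it started on; the start and the finish are drawn alike, and the whole event is a turn about one bond. Here are three of our compounds, each with two ring systems held together by that bond.

The step, each time, is a biaryl-type turn through the plane.

I wanted a feel for the shape of each one before anyone sketches analogues, and for that I went through the axis atoms one compound at a time.

The geometries and energies come from OrbMol v2, which is a neural network potential.

The first is `Cc1noc(C)c1-c1cc2[nH]c(=O)[nH][c:7]2[c:2](-[c:8]2[c:1]3cccnc3cc[c:4]2[CH3:6])[cH:3]1`, compound P. Its bond C8-C2 joins the carbocyclic ring of a quinoline to the benzene ring of a benzimidazolone, and that benzene ring also carries a dimethylisoxazole further round. Of the four atoms beside the axis of compound P, C7 belongs to a fused ring, C3 bears a hydrogen, C4 bears a methyl group and C1 belongs to a fused ring. Going through the plane brings C4 of compound P past C3 and C1 past C7. At the outset the angle between the two ring planes of compound P is about 70°, at the top 19°, at the finish about 70°. Where C4 of compound P passes C3, H6···H3 closes to 2.05 Å at the top.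

The second is `COc1cc[c:11]2c(c1)o[n:15][c:9]2-[n:10]1[c:12]2ccc(OC(F)(F)F)cc2c(Cc2cc(O[C@H](C)C(=O)O)ccc2Cl)[c:13]1[CH3:14]`, compound Q. Here N10-C9 ties the ring nitrogen of an indole to a ring carbon of a benzisoxazole, giving a link from nitrogen to carbon. The indole carries a trifluoromethoxy group on its benzene ring and a chlorobenzyl group with an acid side chain on its other ring, while the benzisoxazole carries a methoxy group. Next to the axis of compound Q, C12 belongs to a fused ring, C13 bears a methyl group, N15 is bare and C11 belongs to a fused ring. In the flat form of compound Q C13 lines up with N15, and C12 with C11. At the outset the angle between the two ring planes of compound Q is about 50°, at the top 15°, at the finish about 50°. At the top, where C13 of compound Q meets N15, H14···N15 is down to 2.49 Å.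

The third is `FC(F)(F)c1n[n:19]([CH3:18])[c:17](-[c:16]2[c:20]3ccc(Nc4n[nH]c5cccnc45)cc3cc[n:21]2)[cH:22]1`, compound R. C17-C16 links a pyrazole with a trifluoromethyl group to an isoquinoline, and the isoquinoline carries, on its far ring, an amino bridge to a fused pyrazolopyridine. The pyrazole is a single ring and the isoquinoline a fused pair. Around C17-C16 of compound R, C22 bears a hydrogen, N19 bears a methyl group, N21 is bare and C20 belongs to a fused ring. At the top N19 of compound R faces N21 and C22 faces C20. The twist about C17-C16 of compound R reads 0° at the top, against about 45° at the outset and about 45° at the finish. Where N19 of compound R passes N21, the nearest approach is H18···N21 at 2.54 Å.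

The potential was fitted to ωB97M-V with def2-TZVPD.

Now the question I care about for all three: how do their barriers rank?

Barriers count from the starting minimum, in gas-phase electronic energy.

The turn in the first drawing takes a climb of 29.1 kcal/mol to the saddle point for compound P, and the second drawing comes with a 13.2 kcal/mol barrier for compound Q. The third drawing has a saddle point 5.4 kcal/mol above the start for compound R.

Each barrier comes from one starting conformer only.

End minus start of compound P is 0.1 kcal/mol, too little to call one the lower. The end of compound Q lies at 0.2 kcal/mol against the start, which counts as level.

One way over the top was found per molecule, and others may exist.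

The end of compound R lies at 0.1 kcal/mol against the start, which counts as level.

The barriers rise in the order compound R, compound Q, compound P.

Before you plan analogues around it, lay that order beside the four neighbours given for each axis.

These molecules differ in more than the groups next to the axis.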